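`C[CH:3]1C([C:5](N)=[O:6])[CH:7]1[NH2:4]`

Which bonds have to be made and broken among C3, C5, C7, N4, O6 and H4 in `C[CH:3]1C([C:5](N)=[O:6])[CH:7]1[NH2:4]>>[H]/[N:4]=[CH:7]/C1[C:5](N)([OH:6])[CH:3]1C`? In this step, as in every member of its class, a carbon-carbon bond forms, a hydrogen-oxygen bond forms, a carbon-carbon bond breaks, a hydrogen-nitrogen bond breaks, a carbon-nitrogen single bond becomes a double bond and a carbon-oxygen double bond becomes a single bond; the members are steps that start from one molecule, all from a public data set and recomputed here. Membership goes by the changing bonds and by which of them share an atom, not by what else the molecule bears; the largest member has 10 non-hydrogen atoms.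

What is the starting molecule? The reactant, `C[CH:3]1[CH:7]([NH2:4])C1[C:5](N)=[O:6]`, is a cyclopropane with a substituent on each of its three ring carbons. C3 bears a methyl group and one hydrogen. C7 bears one hydrogen and the amino group of N4. The third ring carbon, which carries no label, bears a primary amide group, whose carbonyl carbon is C5 and whose carbonyl oxygen is O6.

Where do the reacting atoms stand? N4 bears two hydrogens, and H4 is one of them. C3 and C7 are bonded to each other and to the unlabelled carbon, and C5 lies outside the ring, bonded to that same carbon.

What changes between them? C7-C3 breaks and C3-C5 forms. N4-H4 breaks and O6-H4 forms. C7-N4 rises to a double bond and C5-O6 drops to a single bond. At the saddle point the reacting atoms form a ring of six atoms.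

What is new in the product? In `[H]/[N:4]=[CH:7]/C1[CH:3](C)[C:5]1(N)[OH:6]` the three-membered ring consists of C3, C5 and the unlabelled carbon. C5 bears a hydroxyl group and an amino group, and C7 lies outside the ring as an imine carbon, with one hydrogen on N4.

Electronic energies in the gas phase, barriers from the minimum at the reactant end of the path; both levels on geometries from B3LYP-D3(BJ)/def2-SVP. +7.4 kcal/mol: by so much this step's barrier moves from B3LYP-D3(BJ)/def2-SVP, 54.7 kcal/mol, to ωB97M-V/def2-TZVP, 62.1 kcal/mol. Among the 60 steps of its class computed alike the median move is +4.8 kcal/mol; between +2.3 kcal/mol and +8.0 kcal/mol lie eight of ten: this step lies inside that span. For a next step computed alike expect the barrier at ωB97M-V/def2-TZVP within 3.2 kcal/mol of its barrier at B3LYP-D3(BJ)/def2-SVP plus the class's median: the sum lay that near in eight of ten or more of the steps counted. Left as it stands, this step's 54.7 kcal/mol at B3LYP-D3(BJ)/def2-SVP lies 7.4 kcal/mol from its barrier at ωB97M-V/def2-TZVP; the class's median added gives a sum of 59.5 kcal/mol, 2.6 kcal/mol away: within the allowance. The 60 steps counted include this step.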